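Exam question: work through the step `O=C(C(F)(F)F)/[CH:6]=[S+:7]/[O-:9].CCOC(=O)C[C:2]#[CH:4]>>CCOC(=O)C[C:2]1=[CH:4][O:9][S:7][C@@H:6]1C(=O)C(F)(F)F`, from its bonds to its energy.

Two bonds have to form, C6-C2 and O9-C4. No bond breaks outright: C6-S7 drops to a single bond, and the triple bond C2-C4 becomes a double bond. C2, C4, O9, S7 and C6 end up linked in a ring of five atoms. The step drawn here, read from left to right, is a 1,3-dipolar cycloaddition of a sulfine (a thiocarbonyl oxide) to an alkyne. This sulfine has two forms, and this step starts from the one with the larger group on carbon across from the oxygen; its barrier and reaction energy count from that form alone. Here partner A is `O=C(/[CH:6]=[S+:7]/[O-:9])C(F)(F)F`, which bears C6, S7 and O9, and partner B is `[CH:4]#[C:2]CC(=O)OCC`, which bears C2 and C4. C6 carries one hydrogen and a carbonyl group with a trifluoromethyl group on it. S7 holds a formal positive charge and O9 a formal negative one. C2 carries a methylene group joined to the ester group, and C4 carries one hydrogen.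

How long are the two forming bonds at the transition state? The optimised structure has lengths of 2.30 Å for C6-C2 and 2.00 Å for O9-C4 at the transition state. For comparison, the new ring has C6-C2 at 1.52 Å at the product end of the path and O9-C4 at 1.35 Å. The charges are IAO charges and the bond orders are of Wiberg's kind, in the IAO basis, at B3LYP-D3(BJ)/def2-SVP. How far has each new bond come at the transition state? C6-C2 stands at 31% of its change in bond order at the transition state, and O9-C4 stands at 34% of its change in bond order. O9-C4 and C6-C2 are about equally far along at the transition state, with a synchronicity of 0.96 at the transition state. Where between reactant and product does the transition state lie? This is an early transition state, and the path runs in one stage. What of the bonds the partners bring with them? They stand at a bond order of 1.29 for C6-S7 at the transition state, a bond order of 2.43 for C2-C4 and a bond order of 1.16 for S7-O9.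

Which partner gives electrons? Partner B has given up 0.11 e of charge at the transition state, and partner A has taken up 0.11 e of charge at the transition state.

How high is the barrier? Here the level is ωB97M-V/def2-TZVP//B3LYP-D3(BJ)/def2-SVP in the gas phase, energies are told in electronic energy and a barrier is measured from the separated molecules, save where something else is named. The calculation gives a 19.8 kcal/mol barrier at ωB97M-V/def2-TZVP//B3LYP-D3(BJ)/def2-SVP in the gas phase, in electronic energy, above the separated molecules. What does it cost to bend each partner into shape? The 14.6 kcal/mol of electronic energy to distort partner A, the 11.4 kcal/mol of electronic energy to distort partner B and the electronic interaction energy of -19.8 kcal/mol between them add up to the barrier of 6.2 kcal/mol in electronic energy above the separated molecules at B3LYP-D3(BJ)/def2-SVP in the gas phase. Where does the step end? It ends with a reaction energy of -55.0 kcal/mol at ωB97M-V/def2-TZVP//B3LYP-D3(BJ)/def2-SVP in the gas phase, in electronic energy, between the separate, relaxed molecules of the two sides.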